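Bonds to make and to break, read off `[H]/N=[C:6](/[CH:2]=[N:8]\[H])[N:7](C)N>>C[N:7](N)[NH:8][CH:2]=[C:6]=N`: N7-N8 forms and N7-C6 breaks. The bonds that change in this step: a nitrogen-nitrogen bond forms, a carbon-nitrogen bond breaks, a carbon-carbon single bond becomes a double bond and a carbon-nitrogen double bond becomes a single bond; the members of its class, steps that start from one molecule, drawn from a public data set and recomputed here, share this pattern. The class takes in which changing bonds share an atom and leaves out all else in a structure; in size the members go up to 9 non-hydrogen atoms. The reactant is an open molecule built on two bonded carbons, C2 and C6, and each of them carries a carbon-nitrogen double bond. C2 bears one hydrogen, and its double bond goes to N8, which carries one hydrogen of its own. C6 bears a second imine nitrogen, also with one hydrogen, and a single bond to N7. N7 is a neutral nitrogen with three single bonds: to C6, to a methyl group and to an amino group. Neither structure as drawn has a formal charge. At the saddle point N7, C6, C2 and N8 make up a ring of four atoms. C6-C2 rises to a double bond and C2-N8 drops to a single bond. New in the product is a chain of three nitrogens, running from the amino nitrogen through N7 to N8. N8 now bears N7, C2 and its hydrogen. C2 bears N8, its hydrogen and the double bond to C6. C6 bears two double bonds, one to C2 and one to its imine nitrogen. The two barriers are taken from the minimum at the reactant end of the path; one level serves throughout, B3LYP-D3(BJ)/def2-SVP in the gas phase, for geometries and harmonic frequencies too; in this class one molecule passes through the saddle point. Vibrations keep half a quantum each even at absolute zero: the zero-point energy; its change on the way to the saddle point goes into the barrier. A correction of -2.3 kcal/mol leads from this step's barrier of 82.7 kcal/mol in electronic energy to 80.4 kcal/mol with zero-point energy. -2.1 kcal/mol is the median correction over 56 of the class's steps, and -2.8 kcal/mol to -1.5 kcal/mol holds four in five of them; the step told here lies inside that range. A margin of 0.7 kcal/mol around the electronic barrier less 2.1 kcal/mol took in at least four in five of these steps: keep it for a further step. Tried on this step: 82.7 kcal/mol with 2.1 kcal/mol taken off comes to 80.6 kcal/mol; the calculation gives 80.4 kcal/mol: 0.2 kcal/mol off, inside the margin.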